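How high is the barrier when a ruthenium complex hands hydrogen to an aromatic aldehyde? The step in question is this one: `COc1cc([CH:2]=[O:6])c(OCc2nccc3ccccc23)cn1.[RuH:5]<-1<-2<-3<-4<-56(<-[cH]7[c]1([cH]2[cH]5[c]4(C)[cH]37)C(C)C)<-[NH:4](C)CC[O]6>>COc1cc([CH2:2][OH:6])c(OCc2nccc3ccccc23)cn1.[Ru:5]<-1<-2<-3<-4<-56([O]CC[N:4]6C)<-[cH]6[c]5(C(C)C)[cH]4[cH]3[c]1(C)[cH]62`. The drawing shows a transfer of two hydrogens, one from ruthenium and one from nitrogen, to a carbonyl group. The first partner is the aldehyde, whose carbonyl group C2-O6 sits on a pyridine ring; that ring also carries a methoxy group and an isoquinolinylmethoxy group. OrbMol v2 (a neural network potential) yielded both geometries and energies. The second partner is a ruthenium complex with a hydride on the metal. At the start Ru5 bears cymene and an amino alkoxide. The cymene ring holds Ru5 through all its ring carbons and carries a methyl group and an isopropyl group. The amino alkoxide holds the metal through N4 and through its oxygen, forming a chelate ring with Ru5 across an ethylene bridge. H5 sits on Ru5, and H4 sits on N4, which also bears a methyl group. As the drawing has it, C2-H5 and O6-H4 form, and Ru5-H5 and N4-H4 break. In the end form the aldehyde has become a primary alcohol on the same pyridine ring, and the nitrogen of the chelate has become an amido centre on Ru5. The two drawn molecules lie together as one complex at the start and at the end. The drawing leaves several matters open. Which face of the aldehyde turns to the metal? How far has each hydrogen travelled at the saddle point? Do both hydrogens travel in one stage? The aromatic ring on C2 faces the ring ligand of Ru5, and the opposite arrangement was not computed. No bond lengths are given for the start and the end, as too few were checked. C2-H5 is 1.20 Å in the transition state, and Ru5-H5 is 1.97 Å at the saddle. O6-H4 is 1.51 Å in the transition state, and at the saddle point N4-H4 stands at 1.09 Å. At the saddle point the hydride lies nearer to carbon than to the metal but still bridges both, and the proton is on the move. The angle Ru5-H5-C2 is 156° in the transition state, and the angle N4-H4-O6 measures 168° at the saddle point. O6-C2 stands at 1.32 Å in the transition structure, and Ru5-N4 measures 2.13 Å at the saddle point. This is one step of the cycle, from a complex treated as formed. The path runs through to the alcohol, and it is less sure that no ion pair, with the hydride alone moved, lies on the way behind a saddle point of its own. OrbMol v2 aims to copy ωB97M-V/def2-TZVPD; a small network taught at that level on similar steps corrected its electronic energies. Electronic energies contain no zero-point energy, and a hydrogen moves in this step. Gas-phase electronic energy is meant, measured from the starting minimum. The forward path crosses a 5.7 kcal/mol barrier. The barrier is counted from a single arrangement and conformer of the partners, and a lower one is not ruled out. The product complex stands behind a return barrier of 12.1 kcal/mol. Counted from the start, the final form is 6.4 kcal/mol lower.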